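What sits at the reacting atoms in `Fc1cccc(C[CH:9]=[O+:5][BH3-:1])c1>>Fc1cccc(C[CH2:9][O:5][BH2:1])c1`? On the left, C9 carries one hydrogen and a methylene group, and that methylene group links it to a benzene ring with a fluorine meta to the chain. C9 is double-bonded to O5. O5 carries B1 and a formal positive charge. B1 holds H1, two further hydrogens and a formal negative charge.

The step drawn here, read from left to right, is a hydride shift from boron to carbon in the Lewis adduct of a borane and a carbonyl compound.

What is each molecule? The molecule on the left, `[BH3-:1][O+:5]=[CH:9]Cc1cccc(F)c1`, joins borane to an aldehyde whose carbonyl carbon is C9. The molecule on the right, `[BH2:1][O:5][CH2:9]Cc1cccc(F)c1`, is drawn with no formal charge on any atom. In it O5 links the carbon chain to B1, which has two hydrogens, and C9 has two hydrogens, one of them the former H1.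

Which bonds are new on the product side, and which are gone? H1-C9 is the new bond. B1-H1 is lost, as H1 passes from boron to carbon. C9-O5 drops to a single bond.

How many neighbours do the two end atoms of the shift have on each side? B1 has four on the left and three on the right. C9 has three on the left and four on the right.

A reaction energy is the difference between the reactant and the product, each at its lowest located minimum; one set of geometries, optimised at B3LYP-D3(BJ)/def2-SVP, serves both levels; the energies are electronic, in the gas phase. The reaction energy of this step is -39.8 kcal/mol at B3LYP-D3(BJ)/def2-SVP, -38.6 kcal/mol at B3LYP-D3(BJ)/def2-TZVP; the shift is +1.2 kcal/mol. Among the 253 steps counted for this class, the median shift is +1.1 kcal/mol and eight of ten fall between +0.3 kcal/mol and +1.5 kcal/mol; this step is among those counted and lies inside that span. As to a further step of the class, its reaction energy at B3LYP-D3(BJ)/def2-SVP plus 1.1 kcal/mol stands for the one at B3LYP-D3(BJ)/def2-TZVP, give or take 0.8 kcal/mol (how far the span above reaches from its median); such a margin covers the move from one level to the other and says nothing of the error left at the second. Worked on this step, -39.8 kcal/mol plus 1.1 kcal/mol makes -38.7 kcal/mol, where B3LYP-D3(BJ)/def2-TZVP gives -38.6 kcal/mol, a gap of 0.1 kcal/mol, inside the margin.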